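Notes to self on the ethyl shift in `[H]/N=[C:9](/[CH2:4]C)[N:5]=[C:6](N)N`, going to `CCC(N)(N)N=C=N`.

What the forecaster could see: the two drawn structures, the list of bonds that change, the level and the medium, and the questions asked. What it could not see: any energy, any length, any bond order from the calculation. Everything it said came from looking at connectivity.

The connectivity first, in my own reading of the drawing. C4 is the methylene carbon of the ethyl group. In the reactant it sits on C9, which also carries an imine nitrogen and is tied through N5 to C6. C6 bears two amino groups. In the product C4 sits on C6. C4-C9 breaks and C4-C6 forms. C6-N5 drops to a single bond and C9-N5 rises to a double bond. The labelled reaction is `[H]/N=[C:9](\[N:5]=[C:6](N)N)[CH2:4]C>>C[CH2:4][C:6](N)(N)[N:5]=[C:9]=N`. The reacting atoms C4, C9, N5 and C6 form a ring of four atoms at the transition state.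

Now the forecast, shortened. The forecaster reasoned that a saturated migrating carbon has no lone pair and no pi system to bind two partners at once. Both partial bonds at the saddle point should then be weak and long, it thought. The forecaster judged the four-centre arrangement to be costly as well, with only some help expected from the amino groups on C6. On the barrier, the forecaster concluded that the step would be thermally unfavourable, as it would expect of an alkyl migration lacking any assisting neighbour. The forecaster argued that the reaction takes apart a conjugated unit, so the product should lie above the reactant. From that it inferred that the saddle point would look like the product, and it expected the transition state to be late. It therefore expected the forming bond to be somewhat shorter than the breaking one.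

Over to the calculation, geometry before energy. For the bond being made, the optimised saddle point has a C4-C6 distance of 2.28 Å at the transition state; the forecast of 2.10 Å for C4-C6 was 0.18 Å too short. For reference, the finished bond shows a C4-C6 distance of 1.55 Å at the product end of the path. The bond being given up starts from a C4-C9 distance of 1.51 Å at the reactant end of the path. At the saddle point the same pair of atoms shows a C4-C9 distance of 2.21 Å at the transition state, and here the forecast of 2.20 Å for C4-C9 was 0.01 Å too short, which counts as a hit. Side by side: C4-C9 at the transition state, 2.21 Å, is shorter than C4-C6, 2.28 Å. The forecast that the forming bond would be the shorter of the two does not hold.

Next question: how much bonding is left around C4 at that point? A convention to fix beforehand: by bond order is meant the Wiberg bond order in the IAO basis, by charge the IAO charge, at B3LYP-D3(BJ)/def2-SVP. The computed values are a bond order of 0.28 for C4-C6 at the transition state and a bond order of 0.32 for C4-C9. The two bonds to N5 come with a bond order of 1.57 for C9-N5 and a bond order of 1.06 for C6-N5. Charge on the migrating carbon, for my own bookkeeping: -0.25 e on C4 at the reactant end of the path, then -0.46 e on C4 at the transition state.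

Progress of each bond is worth writing down separately. C4-C6 has made 29% of its change in bond order. C4-C9 has made 69% of its change in bond order. Put as a mean, on average the two forming and breaking bonds stand at 49% of their change in bond order. Regarding where the saddle point sits along the way: the blind forecast that the transition state would be late does not hold: the transition state is central. Also noted: along the path the bonds change in one stage.

Energies come at the end. Convention for these: what follows is electronic energy at ωB97M-V/def2-TZVP on geometries from B3LYP-D3(BJ)/def2-SVP in the gas phase wherever nothing else is named, with each barrier counted from the minimum at the reactant end of the path. The two ends of the path are separated by a reaction energy in electronic energy between the minima at the two ends of the path at ωB97M-V/def2-TZVP//B3LYP-D3(BJ)/def2-SVP in the gas phase that comes to 18.1 kcal/mol. For the height of the saddle point I keep three functionals on the same geometries. The geometry level itself gives an 85.2 kcal/mol barrier in electronic energy above the minimum at the reactant end of the path at B3LYP-D3(BJ)/def2-SVP in the gas phase. A second functional returns an 89.8 kcal/mol barrier in electronic energy above the minimum at the reactant end of the path at M06-2X/def2-TZVP//B3LYP-D3(BJ)/def2-SVP in the gas phase. The reference value for these notes is an 89.4 kcal/mol barrier in electronic energy above the minimum at the reactant end of the path at ωB97M-V/def2-TZVP//B3LYP-D3(BJ)/def2-SVP in the gas phase. The blind forecast of 58.0 kcal/mol for the barrier in electronic energy above the minimum at the reactant end of the path at ωB97M-V/def2-TZVP//B3LYP-D3(BJ)/def2-SVP in the gas phase was 31.4 kcal/mol too low.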